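`CC/[CH:1]=[CH:3]/[CH:4]=[CH2:2].C[C:7](C(=O)C(F)(F)F)=[CH2:8]`

Two new carbon-carbon bonds have to be made, C2-C7 and C1-C8, in `CC/[CH:1]=[CH:3]/[CH:4]=[CH2:2].C[C:7](C(=O)C(F)(F)F)=[CH2:8]>>CC[C@H:1]1[CH:3]=[CH:4][CH2:2][C@:7](C)(C(=O)C(F)(F)F)[CH2:8]1`. No bond is drawn as breaking outright: C3-C1, C2-C4 and C7-C8 each drop to a single bond, and C4-C3 rises to a double bond. The ring closed in this way holds C1, C3, C4, C2, C7 and C8, with the ethyl group on C1 and both the methyl and the trifluoroacetyl group on C7. As drawn, from left to right, this step is a Diels-Alder reaction. The saddle point has the exo shape, with the reacting atoms in a ring of six atoms. How high is the barrier at this saddle point, and what becomes of that height when the same structure is quoted as another kind of energy or at another level? And where does the step end?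

Energies are given in electronic energy at ωB97M-V/def2-TZVP//B3LYP-D3(BJ)/def2-SVP in the gas phase and a barrier is counted from the separated molecules, unless something else is named. For the bare electronic energy the calculation gives a 16.7 kcal/mol barrier above the separated molecules, in electronic energy at ωB97M-V/def2-TZVP//B3LYP-D3(BJ)/def2-SVP in the gas phase. Zero-point energy is the next term, and the step then stands at an 18.6 kcal/mol barrier above the separated molecules, in electronic energy with zero-point energy at ωB97M-V/def2-TZVP//B3LYP-D3(BJ)/def2-SVP in the gas phase. Moving on to enthalpy, the same saddle point has a 17.8 kcal/mol barrier above the separated molecules, in enthalpy at ωB97M-V/def2-TZVP//B3LYP-D3(BJ)/def2-SVP in the gas phase. As a free energy the climb appears as a 32.3 kcal/mol barrier above the separated molecules, in free energy (harmonic, 1 atm) at ωB97M-V/def2-TZVP//B3LYP-D3(BJ)/def2-SVP in the gas phase. The treatment of the low modes comes next, and it yields a 33.0 kcal/mol barrier above the separated molecules, in free energy (low modes after Grimme, 1 atm) at ωB97M-V/def2-TZVP//B3LYP-D3(BJ)/def2-SVP in the gas phase. The standard state of a free energy for dissolved species is the fixed reference concentration of each species at which that free energy is counted. Under that other standard state, the harmonic treatment gives a 30.4 kcal/mol barrier above the separated molecules, in free energy (harmonic, 1 M) at ωB97M-V/def2-TZVP//B3LYP-D3(BJ)/def2-SVP in the gas phase. The same standard state with the low modes treated as above gives a 31.1 kcal/mol barrier above the separated molecules, in free energy (low modes after Grimme, 1 M) at ωB97M-V/def2-TZVP//B3LYP-D3(BJ)/def2-SVP in the gas phase.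

What becomes of the electronic barrier at other levels on the same geometries? One set of structures, the saddle point and the minima on both sides as optimised at B3LYP-D3(BJ)/def2-SVP, gives a barrier in electronic energy above the separated molecules in the gas phase of 9.4 kcal/mol at B3LYP-D3(BJ)/def2-SVP, 11.1 kcal/mol at PBE0-D3(BJ)/def2-TZVP, 13.3 kcal/mol at ωB97X-D/def2-SVP, 17.4 kcal/mol at ωB97X-D/def2-TZVP and 16.7 kcal/mol at ωB97M-V/def2-TZVP. Measured against the geometry's own level, going from B3LYP-D3(BJ)/def2-SVP to PBE0-D3(BJ)/def2-TZVP//B3LYP-D3(BJ)/def2-SVP, in electronic energy in the gas phase, raises the barrier, counted from the separated molecules, by 1.7 kcal/mol. In the same comparison, going from B3LYP-D3(BJ)/def2-SVP to ωB97X-D/def2-SVP//B3LYP-D3(BJ)/def2-SVP, in electronic energy in the gas phase, raises the barrier, counted from the separated molecules, by 3.9 kcal/mol. Likewise, going from B3LYP-D3(BJ)/def2-SVP to ωB97X-D/def2-TZVP//B3LYP-D3(BJ)/def2-SVP, in electronic energy in the gas phase, raises the barrier, counted from the separated molecules, by 8.0 kcal/mol.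

The step reaches a -36.0 kcal/mol reaction energy between the minima at the two ends of the path, in electronic energy at B3LYP-D3(BJ)/def2-SVP in the gas phase. The path ends with a -40.4 kcal/mol reaction energy between the minima at the two ends of the path, in electronic energy at ωB97M-V/def2-TZVP//B3LYP-D3(BJ)/def2-SVP in the gas phase.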